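On seeing `C[CH:3]([OH:9])C1(C)CC1(C)O` set beside `C[C:3](=[O:9])C1(C)CC1(C)O` and `[H][H]`, the forecaster thought of a loss of molecular hydrogen from a secondary alcohol across its carbon-oxygen bond. The drawn structures fix what has to happen. C3 carries a methyl group, the hydrogen H3, the hydroxyl oxygen O9 and a ring carbon of the three-membered ring. O9 carries H9. C3-H3 breaks, O9-H9 breaks, H9-H3 forms, and C3-O9 rises to a double bond. The three-membered ring, its two methyl groups and its own hydroxyl group appear unchanged on both sides of the equation.

The forecaster pictured a tight four-centre arrangement in which the two hydrogens approach each other across the carbon-oxygen bond. It reasoned that such an arrangement would give poor overlap, so that the intrinsic barrier should be high. The methyl group on C3 was expected to stabilise the developing carbonyl group, and the neighbouring ring was expected to help weakly in the same sense. The forecaster concluded that both effects would take something off the barrier of a primary alcohol. The distant hydroxyl group was thought to be too remote to take part directly. The forecaster assumed that the ring would release nothing, since none of its bonds is among those that change. From these considerations the forecaster arrived at its expected value for the barrier.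

For the geometry, the forecaster argued that removal of hydrogen from carbon would be the harder part of the process, so that C3-H3 should be substantially stretched at the saddle point. The new bond between the two hydrogens was expected to be fairly short already, on its way to the value of the free molecule. The forecaster judged that the products would lie well above the reactant in energy, and it inferred that the transition state should therefore be late.

The calculation locates a saddle point in which the reacting atoms C3, H3, H9 and O9 form a ring of four atoms. The geometry comes before the energy. The bond from carbon to hydrogen starts with C3-H3 at 1.11 Å at the reactant end of the path, and the optimised saddle point has C3-H3 at 1.54 Å at the transition state. On this distance, the forecast of 1.45 Å for C3-H3 came out 0.09 Å too short, which counts as a hit. The contact between the two departing hydrogens is the next question. The same structure shows H9-H3 at 1.02 Å, while the finished molecule has H9-H3 at 0.76 Å at the product end of the path. The blind forecast of 0.95 Å for H9-H3 at the transition state came out 0.07 Å too short, which counts as a hit. The third side of the ring is the bond from oxygen to hydrogen, for which the computed path has O9-H9 at 0.97 Å at the reactant end of the path and O9-H9 at 1.33 Å at the transition state.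

The height of the saddle point needs a convention for the energies: barriers are counted from the minimum at the reactant end of the path; unless something else is named they are given in electronic energy, in the gas phase, at ωB97M-V/def2-TZVP//B3LYP-D3(BJ)/def2-SVP. For this elimination the calculation finds a barrier in electronic energy above the minimum at the reactant end of the path at ωB97M-V/def2-TZVP//B3LYP-D3(BJ)/def2-SVP in the gas phase that comes to 83.6 kcal/mol. Set against that value, the blind forecast of 76.0 kcal/mol for the barrier in electronic energy above the minimum at the reactant end of the path at ωB97M-V/def2-TZVP//B3LYP-D3(BJ)/def2-SVP in the gas phase came out 7.6 kcal/mol too low. The products are reached with a reaction energy in electronic energy between the minima at the two ends of the path at ωB97M-V/def2-TZVP//B3LYP-D3(BJ)/def2-SVP in the gas phase that comes to 15.8 kcal/mol.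

What remains is how far each bond has come when the top of the path is reached. A word on definitions belongs here: charges are IAO charges and bond orders are Wiberg bond orders in the IAO basis, at B3LYP-D3(BJ)/def2-SVP. For the two bonds to be broken, C3-H3 has made 63% of its change in bond order at the transition state, and O9-H9 has made 74% of its change in bond order. For the bond to be made, H9-H3 has made 29% of its change in bond order. The carbon-oxygen bond has a C3-O9 bond order of 1.12. On average the three forming and breaking bonds stand at 55% of their change in bond order. As to the place of the saddle point on the path, the blind forecast that the transition state would be late does not hold: this is a central transition state.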